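We begin at the reactant end of the path, with the two partners on the board, and we write the step as drawn: `C[C:8]#[N+:5][S-:9].COC(=O)[C:4]#[C:3]C(F)(F)F>>COC(=O)[c:4]1[c:8](C)[n:5][s:9][c:3]1C(F)(F)F`. As drawn, from left to right, this step is a 1,3-dipolar cycloaddition of a nitrile sulfide to an alkyne.

Take the left partner, `C[C:8]#[N+:5][S-:9]`, atom by atom. A methyl group sits on C8, and C8 is joined to N5 by a triple bond. N5 carries the formal positive charge, S9 carries the formal negative charge, and S9 is bonded to N5 alone. Now the right partner, `COC(=O)[C:4]#[C:3]C(F)(F)F`. Its triple bond joins C4 and C3. The ester group stands on C4 and the trifluoromethyl group on C3, so the two ends of that triple bond carry different groups.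

On the right of the arrow stands `COC(=O)[c:4]1[c:8](C)[n:5][s:9][c:3]1C(F)(F)F`, and the drawing shows a five-membered ring. Reading round it, we meet C4, C8, N5, S9 and C3, and C3 is bonded back to C4. The methyl group is still on C8, the ester group on C4 and the trifluoromethyl group on C3. The drawing also settles which atom meets which: C8 meets C4, and S9 meets C3. Two bonds form in this step, C8-C4 and S9-C3. C8-N5 and C4-C3, drawn as triple bonds on the left, stand as ring bonds on the right.

To read the path we need our terms on the board. What follows is electronic energy at B3LYP-D3(BJ)/def2-SVP in the gas phase wherever nothing else is named, with each barrier counted from the complex of the two partners. Further, by bond order is meant the Wiberg bond order in the IAO basis, by charge the IAO charge.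

What are the distances between C8 and C4 and between S9 and C3 near the start of the stretch? 1% into the stretch of the path in which the bonds change, the electronic energy at B3LYP-D3(BJ)/def2-SVP in the gas phase stands at 3.8 kcal/mol above the complex of the two partners; C8-C4 is 2.96 Å long (bond order 0.03), S9-C3 is 2.87 Å long (0.10).

Where does the transition state lie? The transition state comes at 35% of the stretch of the path in which the bonds change. Judged by how far the bond changes have come, the transition state is early, and the path runs in one stage.

How high does it stand? We find a barrier in electronic energy above the complex of the two partners at B3LYP-D3(BJ)/def2-SVP in the gas phase that comes to 7.0 kcal/mol. Beside it stands a barrier in electronic energy above the complex of the two partners at ωB97M-V/def2-TZVP//B3LYP-D3(BJ)/def2-SVP in the gas phase that comes to 8.5 kcal/mol.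

How far along the stretch is each new bond half changed? C8-C4 is half changed at 60% of the stretch of the path in which the bonds change, and S9-C3 is half changed at 57% of that stretch.

We turn once more to the pairs C8 with C4 and S9 with C3. 97% into the stretch of the path in which the bonds change, the electronic energy at B3LYP-D3(BJ)/def2-SVP in the gas phase stands at 57.0 kcal/mol below the complex of the two partners; C8-C4 is 1.47 Å long (bond order 1.17), S9-C3 is 1.82 Å long (1.12).

The point at 97% of that stretch is not the path's end: its energy stands 21.1 kcal/mol above the minimum at the product end of the path. The calculation gives a reaction energy in electronic energy between the minima at the two ends of the path at B3LYP-D3(BJ)/def2-SVP in the gas phase that comes to -78.1 kcal/mol.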